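Exam question: follow the reaction below along its path from the reactant end to the product end, and state which bonds change, where the transition state lies and how high the barrier is.

`C/[N+:5]([CH2-:6])=[CH:1]\[C:8](C)=O.C/[CH:9]=[N:3]/C>>C[N:5]1[CH2:6][N:3](C)[C@H:9](C)[C@H:1]1[C:8](C)=O`

At the reactant end of the path the two partners stand as drawn, the dipole `C/[N+:5]([CH2-:6])=[CH:1]\[C:8](C)=O` and the imine `C/[CH:9]=[N:3]/C`. In the dipole, N5 carries a methyl group, a positive formal charge and a double bond to C1. C6 is a methylene end with a negative formal charge, bonded to N5. C1 bears one hydrogen and the acetyl group, attached through C8. In the imine, C9 bears a methyl group and a hydrogen and is double-bonded to N3, and N3 bears a methyl group.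

The step drawn here, read from left to right, is a 1,3-dipolar cycloaddition of an azomethine ylide to an imine.

Two bonds must form: C1-C9 joins the carbon that bears the acetyl group to the imine carbon, and C6-N3 joins the methylene end to the imine nitrogen. In the drawing, C9-N3 and C1-N5 each drop to a single bond. The product `CC(=O)[C@@H]1[C@@H](C)N(C)CN1C` holds a five-membered ring and no formal charges.

The open questions concern the path itself: where the transition state lies, how high the barrier stands, and how far the bond changes have come there. For the energies that come, the level is B3LYP-D3(BJ)/def2-SVP in the gas phase, the energies are given in electronic energy and a barrier is counted from the complex of the two partners, unless something else is named. For the bonds, the bond orders are of Wiberg's kind, in the IAO basis.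

Where does the transition state lie? The transition state is reached at 39% of the stretch of the path in which the bonds change. The atoms to watch there are C1 and C9, then C6 and N3. 39% into the stretch of the path in which the bonds change, the electronic energy at B3LYP-D3(BJ)/def2-SVP in the gas phase stands at 8.3 kcal/mol above the complex of the two partners; C1-C9 is 2.46 Å long (bond order 0.26), C6-N3 is 2.03 Å long (0.40). The shape of this transition state is exo, with the acetyl carbonyl group s-cis to the dipole's C1-N5 double bond.

How high is the barrier? The climb comes out as an 8.3 kcal/mol barrier in electronic energy above the complex of the two partners at B3LYP-D3(BJ)/def2-SVP in the gas phase, next to a 10.4 kcal/mol barrier in electronic energy above the complex of the two partners at ωB97M-V/def2-TZVP//B3LYP-D3(BJ)/def2-SVP in the gas phase.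

How far have the bond changes come at the transition state? Judged by how far the bond changes have come at the transition state, 32% on average (under 40% early, over 60% late), the transition state is early; the per cent of the stretch says where it lies on the way, which is another measure. Along the path the bonds change in one stage.

Past the transition state, the atoms to read are again C1 with C9 and C6 with N3. 73% into the stretch of the path in which the bonds change, the electronic energy at B3LYP-D3(BJ)/def2-SVP in the gas phase stands at 9.5 kcal/mol below the complex of the two partners; C1-C9 is 2.13 Å long (bond order 0.59), C6-N3 is 1.51 Å long (0.94). The point at 73% of that stretch is not the path's end: its energy stands 24.0 kcal/mol above the minimum at the product end of the path. The step has a -33.5 kcal/mol reaction energy in electronic energy between the minima at the two ends of the path at B3LYP-D3(BJ)/def2-SVP in the gas phase.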